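`[H]/[N:3]=[CH:9]/C(O)[C:4](N)([OH:7])[C:8](=C)O`

I start with the bonds. C9-C8 forms. N3-H7 forms. C4-C8 breaks. O7-H7 breaks. That is the whole list of bonds made and lost, and I want it fixed in my head.

Now the structures. The reactant is `[H]/[N:3]=[CH:9]/C(O)[C:4](N)([OH:7])[C:8](=C)O`. N3 is the imine nitrogen, doubly bonded to C9. C4 is the carbon that carries an amino group, the hydroxyl O7-H7 and the enol carbon C8. One carbon bearing a hydroxyl group links C9 and C4. The product is `C=[C:8](O)[CH:9](C(O)[C:4](N)=[O:7])[NH2:3]`. There C8 sits on C9, N3 is an amino nitrogen holding the former H7, and C4 is the carbon of an amide. As drawn, C4-O7 rises to a double bond. As drawn, C9-N3 drops to a single bond.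

I trace the reacting atoms: N3, C9, C8, C4, O7, H7, and round again to N3. That is a ring of six atoms at the transition state. The enol group moves from one carbon to another while a proton crosses from oxygen to nitrogen.

My questions. Do the proton and the carbon group move at once, or one after the other? Where on the path does the transition state lie? How high is the barrier?

Two conventions, and then I walk. For bond changes, charges are IAO charges and bond orders are Wiberg bond orders in the IAO basis. For energies, what follows is electronic energy at B3LYP-D3(BJ)/def2-SVP in the gas phase wherever nothing else is named, with each barrier counted from the minimum at the reactant end of the path.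

I begin near the reactant end and look at where H7 stands between O7 and N3, and at the two bonds of C8. In the calculation, at 2% of the stretch of the path in which the bonds change the electronic energy at B3LYP-D3(BJ)/def2-SVP in the gas phase is 14.6 kcal/mol above the minimum at the reactant end of the path, with C9-C8 at 2.53 Å (bond order 0.01), N3-H7 at 1.68 Å (0.16), C4-C8 at 1.58 Å (0.92), O7-H7 at 0.99 Å (0.71).

Next I go to the middle of the stretch and look at the same four bonds, the proton pair and then the carbon pair. Here at 50% of that stretch the energy is 51.5 kcal/mol, with C9-C8 at 2.18 Å (bond order 0.34), N3-H7 at 1.05 Å (0.77), C4-C8 at 1.95 Å (0.45), O7-H7 at 1.73 Å (0.12).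

Where is the top relative to this point? The computed path says that the transition state comes at 46% of the stretch of the path in which the bonds change. By its bond changes, judged by how far the bond changes have come, the transition state is central.

Now the sequence. For the proton itself, along the path O7-H7 and N3-H7 change together. Against the bond that C8 gives up, along the path O7-H7 changes before C4-C8. Against the bond that C8 makes, along the path N3-H7 changes before C9-C8. Is there a resting place between proton and carbon events? On that, the path has a single stage.

The height remains. The path's own top corresponds to a barrier in electronic energy above the minimum at the reactant end of the path at B3LYP-D3(BJ)/def2-SVP in the gas phase that comes to 52.0 kcal/mol. On the same geometries the second treatment yields a barrier in electronic energy above the minimum at the reactant end of the path at ωB97M-V/def2-TZVP//B3LYP-D3(BJ)/def2-SVP in the gas phase that comes to 56.4 kcal/mol.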